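How high is the barrier on each of the two paths by which `C[C@H:7]1[CH:2]=[C:9](c2ccncc2)[CH2:3][C:4]1=[O:6]` can lose carbon monoxide, and what sets the two transition states apart?

The reactant is a five-membered ring ketone. The carbonyl carbon C4 carries O6 and is bonded to C3 and C7. C3 is a methylene group with two hydrogens. C7 bears a methyl group and one hydrogen, and it is bonded to C2. The ring double bond joins C2 to C9, and C9 bears the pyridine ring.

For the Z-alkene path the whole change is `C[C@H:7]1[CH:2]=[C:9](c2ccncc2)[CH2:3][C:4]1=[O:6]>>C/[CH:7]=[CH:2]\[C:9](c1ccncc1)=[CH2:3].[C-:4]#[O+:6]`. The bond changes are the same on both paths. C7-C4 and C3-C4 break, C7-C2 rises to a double bond, C9-C3 rises to a double bond, and C2-C9 drops to a single bond. C4 and O6 leave as `[C-]#[O+]`. The other atoms stay in a chain of C7, C2, C9 and C3, with the methyl group at one end and a methylene end at the other. The fork lies in the geometry of the new C7-C2 double bond: one path gives the Z-alkene `C=C(/C=C\C)c1ccncc1`, the other the E-alkene `C=C(/C=C/C)c1ccncc1`.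

The forecaster reasoned that the paths would differ only in the sense of rotation at C7 as the ring opened. It reasoned that the two hydrogens on C3 would make the rotation at that end indifferent. On the way to the E-alkene the methyl group on C7 should swing outward into open space. On the way to the Z-alkene it should swing inward and press against the departing carbonyl carbon and oxygen. The forecaster thought that the product side would give the same ordering. The forecaster expected that the E-alkene path would have the lower barrier, and it guessed a gap of the size usual for an alkyl group forced inward.

Unless something else is named, an energy here is an electronic energy at ωB97M-V/def2-TZVP on geometries from B3LYP-D3(BJ)/def2-SVP in the gas phase, and a barrier is counted from the reactant at its lowest located minimum. The blind forecast that the E-alkene path would have the lower barrier holds: the barrier in electronic energy above the reactant at its lowest located minimum at ωB97M-V/def2-TZVP//B3LYP-D3(BJ)/def2-SVP in the gas phase on the E-alkene path, 54.8 kcal/mol, is lower than that on the Z-alkene path, 60.3 kcal/mol. As for the size, the blind forecast of 3.0 kcal/mol for the gap by which the E-alkene path would lie below the other, both barriers taken in electronic energy above the reactant at its lowest located minimum at ωB97M-V/def2-TZVP//B3LYP-D3(BJ)/def2-SVP in the gas phase, came out 2.5 kcal/mol too small.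

Next comes the geometry of each path. The bond orders are of Wiberg's kind, in the IAO basis, at B3LYP-D3(BJ)/def2-SVP. The Z-alkene path shows 2.14 Å for C7-C4 and 2.17 Å for C3-C4 at the Z-alkene transition state. C7-C4 has made 60% of its change in bond order, and C3-C4 has made 61% of its change in bond order. At the Z-alkene transition state, C3-C4 and C7-C4 are about equally far along, and the Z-alkene transition state is late.

The E-alkene path shows 2.18 Å for C7-C4 and 2.06 Å for C3-C4 at the E-alkene transition state. C7-C4 has made 62% of its change in bond order, and C3-C4 has made 54% of its change in bond order. Here the E-alkene transition state is central.

Set side by side, the barrier in electronic energy above the reactant at its lowest located minimum at ωB97M-V/def2-TZVP//B3LYP-D3(BJ)/def2-SVP in the gas phase of the E-alkene path lies 5.5 kcal/mol below that of the Z-alkene path, and the E-alkene path is favoured over the Z-alkene path, of the paths computed. On the product side, the reaction energy in electronic energy between the separate, relaxed molecules of the two sides at ωB97M-V/def2-TZVP//B3LYP-D3(BJ)/def2-SVP in the gas phase on the E-alkene path, 24.7 kcal/mol, is lower than that on the Z-alkene path, 27.2 kcal/mol. The barrier in electronic energy above the reactant at its lowest located minimum at B3LYP-D3(BJ)/def2-SVP in the gas phase on the Z-alkene path, 57.8 kcal/mol, is higher than that on the E-alkene path, 52.6 kcal/mol.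

What differs between the two transition states? For the bond from C7, C7-C4 at the Z-alkene transition state, 2.14 Å, is shorter than that bond at the E-alkene transition state, 2.18 Å, and the share of its change in bond order that C7-C4 has made at the Z-alkene transition state, 60%, and that at the E-alkene transition state, 62%, are about the same. For the bond from C3, C3-C4 at the E-alkene transition state, 2.06 Å, is shorter than that bond at the Z-alkene transition state, 2.17 Å, and the share of its change in bond order that C3-C4 has made at the E-alkene transition state, 54%, is smaller than that at the Z-alkene transition state, 61%. Within the E-alkene path, C7-C4 at the E-alkene transition state, 2.18 Å, is longer than C3-C4, 2.06 Å.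

Does the C3-C4 distance at the transition state go along with the barrier?

In this pair the lower barrier in electronic energy above the reactant at its lowest located minimum at ωB97M-V/def2-TZVP//B3LYP-D3(BJ)/def2-SVP in the gas phase goes with the shorter C3-C4 distance at the transition state.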